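`Fc1ccc([N:9]=[N+:7]=[N-:4])cc1.C[C:6]#[C:8]CO`

The ring of atoms in which the bonds change has five members, N9, N7, N4, C8 and C6, and it is drawn from two molecules: `Fc1ccc([N:9]=[N+:7]=[N-:4])cc1.C[C:6]#[C:8]CO>>C[c:6]1[n:9](-c2ccc(F)cc2)[n:7][n:4][c:8]1CO`.

The step drawn here, read from left to right, is a 1,3-dipolar cycloaddition of an azide to an alkyne.

What are the two molecules on the left? `[N-:4]=[N+:7]=[N:9]c1ccc(F)cc1` is a benzene ring with fluorine at one carbon and, at the carbon opposite, the azide chain, attached through N9 and running on to N7 and N4. N7 carries the formal plus charge and N4 the formal minus charge. `C[C:6]#[C:8]CO` is a four-carbon alcohol whose triple bond is C6-C8.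

What stands on the right? `C[c:6]1[c:8](CO)[n:4][n:7][n:9]1-c1ccc(F)cc1` is a single molecule, a triazole: a five-membered ring of three nitrogens and two carbons, running N9, N7, N4, C8, C6, and drawn with no formal charges.

Which bonds are new? Two bonds form, N9-C6 and N4-C8, and each joins one end of the azide chain to one carbon of the triple bond.

Which bonds are gone? No link between two atoms is cut. C6-C8, triple on the left, is drawn as a ring bond on the right, as are N9-N7 and N7-N4, each double on the left.

What sits at the reacting atoms? N9 carries the fluorophenyl ring, C6 a methyl group and C8 a hydroxymethyl group, while N4 carries no substituent. The new bond N9-C6 therefore puts the fluorophenyl ring and the methyl group on neighbouring ring atoms.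

The class is one in which two molecules become one; everything here is at B3LYP-D3(BJ)/def2-SVP in the gas phase, the geometries and harmonic frequencies too; each reaction energy is the difference between the separate, relaxed molecules of the two sides: what the product side has, less what the reactant side has.

This step's reaction energy is -71.8 kcal/mol in electronic energy and -66.9 kcal/mol with zero-point energy: a correction of +4.9 kcal/mol.

The correction is a change in zero-point energy, the energy that every vibration keeps even at absolute zero: one molecule made from two has more vibrations than the two had together.

Leaving the class aside and counting all 22,029 computed steps in which two molecules become one, none larger than 28 non-hydrogen atoms, the corrections centre on a median of +4.5 kcal/mol, with four in five between +3.4 kcal/mol and +5.6 kcal/mol; for a similar step of a class not counted here: add 4.5 kcal/mol to its electronic reaction energy; margin 1.1 kcal/mol. That count is mostly of cycloadditions, though, and a whole class of any kind can lie outside its margin.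

Among 427 counted steps of this class the median correction is +4.9 kcal/mol; +4.3 kcal/mol to +5.3 kcal/mol holds four in five; this step's own correction lies inside that range.

For a further step of the class: add 4.9 kcal/mol to its electronic reaction energy to obtain the one with zero-point energy; margin 0.6 kcal/mol, as far as that range reaches from the median; the margins told here describe the correction's spread, not the reaction energy's accuracy.

Here the rule by the count of molecules yields -67.3 kcal/mol and the calculation -66.9 kcal/mol: a gap of 0.4 kcal/mol, inside that rule's margin of 1.1 kcal/mol.

The class's rule on this step: -71.8 kcal/mol plus 4.9 kcal/mol gives -66.9 kcal/mol, which is the computed value to the tenth; on this step the class's rule is the closer of the two.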